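The question: in the step `F/[CH:3]=[CH:2]/COC/[CH:5]=[CH:9]/[CH:1]=[CH:7]/Cl>>F[C@H:3]1[C@@H:2]2COC[C@H:5]2[CH:9]=[CH:1][C@H:7]1Cl`, how high is the barrier, how long are the two forming bonds at the transition state, and where on the path does that transition state lie?

The forecaster had the structures, the bonds that change, the level, the medium and the question in front of it, and it had no number of the calculation. As drawn, from left to right, this step is an intramolecular Diels-Alder reaction.

The drawing gives the connections. The open chain starts with a fluorine on C3, which is double-bonded to C2. C2 carries a methylene group, the ether oxygen comes next, and a second methylene group leads on to C5. From C5 the chain runs through a double bond to C9, a single bond to C1 and a double bond to C7, and C7 carries the chlorine. Two bonds form: C5-C2 and C7-C3. C9-C1 rises to a double bond, while C5-C9, C1-C7 and C2-C3 each drop to a single bond. The product as drawn has a six-membered ring of carbon atoms, with one double bond left in it, fused to a five-membered ring that holds the oxygen. The fluorine and the chlorine end up on neighbouring carbons, C3 and C7. The path in question has a trans ring fusion at its saddle point.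

The forecaster reasoned that a lone chlorine at one end and a lone fluorine at the other would polarise the pair only weakly. It thought that proximity would carry the step, and that the barrier should be that of an unactivated pair. The forecaster argued that the short tether would hold C5 and C2 close from the outset, so C5-C2 should be the shorter contact at the transition state. It reasoned that lone-pair repulsion between chlorine and fluorine would keep C7 and C3 apart, and that the freer untethered end would leave C7-C3 the longer contact. The forecaster concluded that a ring neither formed nor absent would mean a central transition state.

The height of the barrier is the first thing to settle. The setting, unless another is named: electronic energy, ωB97M-V/def2-TZVP//B3LYP-D3(BJ)/def2-SVP, the gas phase, with a barrier measured from the minimum at the reactant end of the path. Level after level on the same structures (the saddle point and the minima on both sides, from B3LYP-D3(BJ)/def2-SVP), the barrier in electronic energy above the minimum at the reactant end of the path in the gas phase reads 23.1 kcal/mol at B3LYP-D3(BJ)/def2-SVP, 26.2 kcal/mol at M06-2X/6-311+G(d,p), 29.1 kcal/mol at ωB97X-D/6-311+G(d,p), 27.5 kcal/mol at ωB97X-D/def2-SVP and 27.9 kcal/mol at ωB97M-V/def2-TZVP. The blind forecast of 27.0 kcal/mol for the barrier in electronic energy above the minimum at the reactant end of the path at ωB97M-V/def2-TZVP//B3LYP-D3(BJ)/def2-SVP in the gas phase turned out 0.9 kcal/mol too low, which counts as a hit. Beyond the saddle point lies the product, with a -34.3 kcal/mol reaction energy between the minima at the two ends of the path, in electronic energy at ωB97M-V/def2-TZVP//B3LYP-D3(BJ)/def2-SVP in the gas phase.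

The geometry of the saddle point comes next, starting at the tethered end of the new ring. The optimised structure has a C5-C2 distance of 2.16 Å at the transition state, on the way to a C5-C2 distance of 1.54 Å at the product end of the path. The blind forecast of 2.15 Å for C5-C2 at the transition state turned out 0.01 Å too short, which counts as a hit. Between the two carbons that carry the halogens, the calculation has a C7-C3 distance of 2.32 Å, on the way to a C7-C3 distance of 1.55 Å at the product end of the path. The blind forecast of 2.35 Å for C7-C3 at the transition state turned out 0.03 Å too long, which counts as a hit.

The last part of the question concerns the place of the transition state on the path. The charges are IAO charges and the bond orders are of Wiberg's kind, in the IAO basis, at B3LYP-D3(BJ)/def2-SVP. The bond order of C5-C2 at the transition state, 0.36, and that of C7-C3, 0.32, are about the same. Among the bonds of the chain, the saddle point has C2-C3 with a bond order of 1.47 at the transition state, C5-C9 with a bond order of 1.46 and C1-C7 with a bond order of 1.49. The remaining bond of the chain stands with C9-C1 with a bond order of 1.38.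

How far have the two new bonds come? C5-C2 stands at 37% of its change in bond order, and C7-C3 stands at 33% of its change in bond order. On average the two forming bonds stand at 35% of their change in bond order, with a synchronicity of 0.94 at the transition state. At the transition state, C5-C2 and C7-C3 are about equally far along, and along the path the bonds change in one stage. The blind forecast that the transition state would be central does not hold: this is an early transition state.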